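Start with what is drawn. The reactant is `[H]/N=C/C(=C)ONC`, and with labels on the reacting atoms it reads `[H]/N=C/[C:7](O[NH:5][CH3:2])=[CH2:4]`. C7 is the hub of the molecule. It carries a terminal methylene group, C4, through a double bond; it carries an oxygen atom; and it carries the carbon of an imine group whose nitrogen bears a hydrogen. The oxygen on C7 is bonded to the nitrogen N5, and N5 holds one hydrogen and the methyl group C2. The methyl carbon therefore stands four bonds along the chain from C4, by way of N5, the oxygen and C7.

The product is `[H]/N=C/C(CC)=[O+]/[NH-]`, with labels `[H]/N=C/[C:7](=[O+]/[NH-:5])[CH2:4][CH3:2]`. Here the methyl group sits on C4, so the former methylene end has turned into part of an ethyl group on C7. N5 has kept its hydrogen and its bond to oxygen, and is drawn with a negative charge, while the oxygen is drawn with a positive charge and a double bond to C7. The imine arm on C7 is drawn the same on both sides.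

The bookkeeping is short. C2-C4 forms. C2-N5 breaks. C7-C4 drops to a single bond. A methyl group moves from nitrogen to carbon within one molecule.

That leaves several questions. Does the methyl group travel in one go, or is there a stop on the way? Where along the path does the transition state lie? How high is it? What do the two bonds to C2 look like at given points of the path?

Two conventions come in here: the bond orders are of Wiberg's kind, in the IAO basis, and what follows is electronic energy at B3LYP-D3(BJ)/def2-SVP in the gas phase wherever nothing else is named, with each barrier counted from the minimum at the reactant end of the path.

On the matter of a stop on the way, the path has a single stage.

Now follow the methyl carbon from the reactant end, watching its distance to N5 and to C4. In the calculation, 27% into the stretch of the path in which the bonds change, the electronic energy at B3LYP-D3(BJ)/def2-SVP in the gas phase stands at 57.9 kcal/mol above the minimum at the reactant end of the path; C2-C4 is 2.40 Å long (bond order 0.13), C2-N5 is 1.99 Å long (0.82).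

The next thing to look for is the top of the profile. On the same scale, the transition state lies at 54% of the stretch of the path in which the bonds change, and judged by how far the bond changes have come, the transition state is central. The two bonds to C2 each have a midpoint of their own: C2-N5 reaches half of its change at 52% of the stretch of the path in which the bonds change, and C2-C4 reaches half of its change at 56% of that stretch.

How high is the top? The path's own profile has a 71.6 kcal/mol barrier in electronic energy above the minimum at the reactant end of the path at B3LYP-D3(BJ)/def2-SVP in the gas phase. Single-point energies on the same geometries yield a 77.0 kcal/mol barrier in electronic energy above the minimum at the reactant end of the path at ωB97M-V/def2-TZVP//B3LYP-D3(BJ)/def2-SVP in the gas phase.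

What remains is the product side, where the thing to look at is again the methyl carbon between its two partners. Close to the end of the bond changes, 97% into the stretch of the path in which the bonds change, the electronic energy at B3LYP-D3(BJ)/def2-SVP in the gas phase stands at 44.0 kcal/mol above the minimum at the reactant end of the path; C2-C4 is 1.75 Å long (bond order 0.94), C2-N5 is 2.48 Å long (0.07).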